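Bonds to track in `CC(C)O[C:7]1=[C:8](C(F)(F)F)[CH2:6][N:3]=[N:9][CH2:2]1>>CC(C)O[C:7]([C:8](C(F)(F)F)=[CH2:6])=[CH2:2].[N:3]#[N:9]`: C6-N3 breaks and C2-N9 breaks, and no pair of atoms unbonded on the left ends up bonded on the right.

The step drawn here, read from left to right, is a retro-Diels-Alder loss of dinitrogen from a 3,6-dihydropyridazine to a diene.

Now the left side, atom by atom. The reactant `CC(C)O[C:7]1=[C:8](C(F)(F)F)[CH2:6][N:3]=[N:9][CH2:2]1` is a six-membered ring of four carbons and two nitrogens, and walking round it gives C7, C8, C6, N3, N9, C2 and back to C7. As drawn it holds two double bonds, C8-C7 and N9-N3. The other four ring bonds are single.

The right side has two molecules: the open-chain diene `[CH2:2]=[C:7](OC(C)C)[C:8](=[CH2:6])C(F)(F)F` and dinitrogen `[N:3]#[N:9]`. All six ring bonds of the reactant stand on my list of changes: two break, and four change order. C6-C8 rises to a double bond. C7-C2 rises to a double bond as well. C8-C7 drops to a single bond. N9-N3 rises to a triple bond, and N3 and N9 leave as one molecule, joined to no carbon. Bookkeeping check: the ring opens at two places, so the four carbons stay in one chain, C6, C8, C7, C2, and the two nitrogens go off on their own.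

Substituents, as drawn. C6 and C2 are both methylene carbons, each with two hydrogens, and each is bonded to one nitrogen in the reactant. They become the two terminal methylene ends of the diene. C7 and C8 carry no hydrogen. C7 bears the isopropoxy group through its oxygen, and C8 bears the trifluoromethyl group. Both groups stay where they are, on the inner pair of diene carbons. So the two breaking bonds differ as drawn: C6-N3 starts at the methylene next to the carbon with the trifluoromethyl group, and C2-N9 starts at the methylene next to the carbon with the isopropoxy group.

Question to keep in view: how far have C6-N3 and C2-N9 come at the saddle point of the path joining these two ends, and where does this step stand among its like?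

Energies are electronic, at B3LYP-D3(BJ)/def2-SVP in the gas phase, counted from the minimum at the reactant end of the path; how far a bond has come means the share made of its change in Wiberg bond order between the path's two ends. 10.1 kcal/mol up to the saddle point, -34.0 kcal/mol from end to end of the path. At the saddle point C6-N3 measures 1.74 Å (bond order 0.65) and C2-N9 measures 1.91 Å (bond order 0.56). On the mean the two breaking bonds have come 37% of their way at the saddle point; the 274 steps of its class computed alike show a median of 38%, eight of ten between 35% and 41%: this step lies inside that span. Halved at the median of their reaction energies, -31.5 kcal/mol, these steps show a median of 38% at the saddle points of the more downhill half and of 39% in the other half: in this class the two halves do not part clearly; this step is of the more downhill half. Three classes, computed alike and ordered by their median reaction energies, each with that median and, behind it, the median of how far the bonds have come at its saddle points: this step's own class, 274 steps: -31.5 kcal/mol, 38%; 2,117 steps of the kind a Claisen-type [3,3]-sigmatropic rearrangement of an allyl vinyl or allyl aryl ether, sulfide or amine: -16.3 kcal/mol, 44%; 67 steps of the kind a [1,7]-sigmatropic hydrogen shift: -3.7 kcal/mol, 49%. This step's reaction energy is better taken from ωB97M-V/def2-TZVP, which on the same geometries gives -39.1 kcal/mol. At ωB97M-V/def2-TZVP the median reaction energy for this step's class would be about -36 kcal/mol in place of -31.5 kcal/mol.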